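Two bonds have to form and one has to break in `CO[B:1](OC)[CH2:6][CH:7]=[CH2:3].FC(F)C[CH:9]=[O:2]>>CO[B:1](OC)[O:2][C@@H:9](CC(F)F)[CH2:3][CH:7]=[CH2:6]`: C3-C9 and B1-O2 form, and C6-B1 breaks. Boron B1 carries two methoxy groups and, through C6, a three-carbon chain that ends in C3. The new carbon-carbon bond goes to C3, the end of the chain remote from boron, and C9 is the carbonyl carbon of the other molecule. In the same step C7-C6 rises to a double bond, C3-C7 drops to a single bond, and O2-C9 drops to a single bond. In the product O2 stays on C9 and is also bound to B1, so boron has exchanged a carbon partner for an oxygen.

As drawn, from left to right, this step is an allylboration of an aldehyde.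

Where do the reacting atoms stand at the saddle point? The calculation locates it with B1, O2, C9, C3, C7 and C6 in a ring of six atoms, in the chair shape. That saddle point and the minima on both sides were optimised at B3LYP-D3(BJ)/def2-SVP, and every further level here is a single point on those geometries.

Two questions remain open: what does a change of level do to the barrier, and how high is the barrier at each level? The level is B3LYP-D3(BJ)/def2-SVP in the gas phase and the energies are given in electronic energy, unless something else is named; a barrier is counted from the separated molecules.

Take the shifts one at a time. Going from B3LYP-D3(BJ)/def2-SVP to M06-2X/6-31G(d)//B3LYP-D3(BJ)/def2-SVP, in electronic energy in the gas phase, moves the barrier, counted from the separated molecules, by 0.1 kcal/mol, which counts as about the same. The remaining single points bring the second shift: going from B3LYP-D3(BJ)/def2-SVP to ωB97M-V/def2-TZVP//B3LYP-D3(BJ)/def2-SVP, in electronic energy in the gas phase, raises the barrier, counted from the separated molecules, by 5.6 kcal/mol.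

And the barriers themselves, how high are they? The barrier in electronic energy above the separated molecules in the gas phase, always with the saddle point and the minima on both sides as optimised at B3LYP-D3(BJ)/def2-SVP, comes to 0.5 kcal/mol at B3LYP-D3(BJ)/def2-SVP, 0.6 kcal/mol at M06-2X/6-31G(d) and 6.1 kcal/mol at ωB97M-V/def2-TZVP.

What if the count starts at the complex of the two partners? The calculation has a barrier in electronic energy above the complex of the two partners at B3LYP-D3(BJ)/def2-SVP in the gas phase that comes to 12.4 kcal/mol. Beside it stands a barrier in electronic energy above the complex of the two partners at M06-2X/6-31G(d)//B3LYP-D3(BJ)/def2-SVP in the gas phase that comes to 11.6 kcal/mol.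

How wide is the gap between the two starting points? Counted from the complex of the two partners the barrier in electronic energy at B3LYP-D3(BJ)/def2-SVP in the gas phase is 11.9 kcal/mol higher than counted from the separated molecules. One caution: in a basis of this size each partner borrows the other's basis functions once the two are close, which lowers the complex and the transition state by a few kcal/mol against the separated molecules (basis-set superposition).

What lies between the two sides of the step, the separate molecules on the left and the product on the right? The calculation starts with a -49.0 kcal/mol reaction energy in electronic energy between the separate, relaxed molecules of the two sides at B3LYP-D3(BJ)/def2-SVP in the gas phase. Next comes a -53.6 kcal/mol reaction energy in electronic energy between the separate, relaxed molecules of the two sides at M06-2X/6-31G(d)//B3LYP-D3(BJ)/def2-SVP in the gas phase. The remaining entry is a -46.4 kcal/mol reaction energy in electronic energy between the separate, relaxed molecules of the two sides at ωB97M-V/def2-TZVP//B3LYP-D3(BJ)/def2-SVP in the gas phase.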